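`CC(=O)c1cccc([C:3]#[N+:2][S-:8])c1.Cl[C:4]#[CH:5]`

Groups at the reacting atoms, straight from the drawing: an aryl ring on C3, chlorine on C4 and hydrogen on C5, in `CC(=O)c1cccc([C:3]#[N+:2][S-:8])c1.Cl[C:4]#[CH:5]>>CC(=O)c1cccc(-[c:3]2[n:2][s:8][c:4](Cl)[cH:5]2)c1`. As drawn, from left to right, this step is a 1,3-dipolar cycloaddition of a nitrile sulfide to an alkyne.

Start with the nitrile sulfide. Its reacting part is a chain of three atoms: C3, N2 and S8. C3 sits at one end, with two neighbours, N2 and a carbon of the benzene ring. N2 stands in the middle, carries a formal plus charge and has no substituent. S8 sits at the other end, carries a formal minus charge and has N2 as its single neighbour. The benzene ring also bears an acetyl group, meta to the ring carbon that holds C3. The acetyl group and the rest of the benzene ring stay as drawn.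

The other molecule is chloroacetylene, a chain of two carbons. C4 bears the chlorine, C5 bears the hydrogen, and a triple bond joins them. Both substituents stay where they are.

Two bonds form and none breaks. C3-C5 is a new bond from the carbon end of the chain to the hydrogen-bearing alkyne carbon. S8-C4 is a new bond from the sulfur end to the chlorine-bearing alkyne carbon. C3-N2 and C5-C4 are both drawn as triple bonds, and neither stays triple.

What is new in the product is an isothiazole ring of five atoms, with the formal charges gone. C3 bears the aryl ring, C4 bears chlorine next to S8, and C5 bears hydrogen.

Both barriers are electronic energies in the gas phase, counted from the separated molecules, on geometries from B3LYP-D3(BJ)/def2-SVP. Between B3LYP-D3(BJ)/def2-SVP and ωB97M-V/def2-TZVP this step's barrier moves by +3.9 kcal/mol: from 8.4 kcal/mol to 12.3 kcal/mol. That move has a median of +3.9 kcal/mol in its class (298 steps computed alike) and runs from +3.2 kcal/mol to +5.3 kcal/mol in eight of ten: this step lies inside that span. What to allow for on a next step of this class computed alike: 1.4 kcal/mol around the barrier at B3LYP-D3(BJ)/def2-SVP with the class's median added, as in eight of ten or more of these steps. For this step too the sum came within the allowance: 12.3 kcal/mol, 0.0 kcal/mol from its barrier at ωB97M-V/def2-TZVP.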